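`C[C:3]#[N+:8][N-:9][C:5](C1OCCO1)=[CH2:4]`

Groups on the reacting atoms, as drawn: C3 carries a methyl group, C5 carries a saturated ring with two oxygens, joined through the carbon that lies between those oxygens, and C4 is a methylene end with two hydrogens and no other substituent. N8 and N9 carry no group at all. The step as drawn: `C[C:3]#[N+:8][N-:9][C:5](C1OCCO1)=[CH2:4]>>C[C:3]1=[N:8][N:9]=[C:5](C2OCCO2)[CH2:4]1`. As drawn, from left to right, this step is a 1,5-electrocyclisation of an N-vinyl nitrile imine.

The reactant is an open chain: C3, N8, N9, C5, C4 in that order. C3 and N8 share a triple bond, N8 carries a formal positive charge, N9 carries a formal negative charge, and N9 is joined by single bonds to N8 and to C5. C5 and C4 share a double bond, the vinyl part of the chain, with C4 at its free end. The side ring on C5 has five members: the carbon attached to the chain, two oxygens and two methylene carbons. It takes part in no bond change.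

The two ends of the chain meet: C3-C4 forms, the one new bond between atoms that were unconnected, and no bond breaks. C3-N8 drops from a triple to a double bond. N9-C5 rises to a double bond. C5-C4 drops to a single bond. N9-N8 is drawn single on both sides.

New in the product is a neutral five-membered ring closed by C3-C4, with both formal charges gone. C4 is now a ring methylene between C3 and C5, C3 still bears its methyl group, and C5 still bears its side ring.

Barriers from the reactant at its lowest located minimum, in electronic energy, in the gas phase, on geometries optimised at B3LYP-D3(BJ)/def2-SVP. At B3LYP-D3(BJ)/def2-SVP this step's barrier is 18.4 kcal/mol, at ωB97M-V/def2-TZVP 15.3 kcal/mol: a move by -3.1 kcal/mol. The class's own record, 100 steps computed alike: a median move of -3.4 kcal/mol, eight of ten from -4.6 kcal/mol to -2.9 kcal/mol: this step lies inside that span. What to allow for on a next step of this class computed alike: 1.2 kcal/mol around the barrier at B3LYP-D3(BJ)/def2-SVP with the class's median added, as in eight of ten or more of these steps. For this step too the sum came within the allowance: 15.0 kcal/mol, 0.3 kcal/mol from its barrier at ωB97M-V/def2-TZVP; with nothing added the two barriers lie 3.1 kcal/mol apart; this step is itself among the 100 steps counted.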